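`C/[CH:10]=[CH:5]/C.N#Cc1ccc([C:3](=[O:9])[O:6][OH:7])cc1`

Let us begin with what is drawn on the board. C10 and C5 are joined by a double bond, and each of them carries one methyl group. O7 is the outer oxygen of a peroxide chain: it bears H7 and is bonded to O6. O6 sits on C3, a carbonyl carbon whose double-bonded oxygen is O9, and C3 stands on a benzene ring with a cyano group at the para position. The full step reads `C/[CH:10]=[CH:5]/C.N#Cc1ccc([C:3](=[O:9])[O:6][OH:7])cc1>>C[C@@H:10]1[C@@H:5](C)[O:7]1.N#Cc1ccc([C:3]([OH:9])=[O:6])cc1`. The step drawn here, read from left to right, is an epoxidation of an alkene by a peracid (the Prilezhaev reaction).

We can read the changes from the drawing. C10-O7 and C5-O7 form, so C10, C5 and O7 close a ring. O7-O6 breaks, O7-H7 breaks and H7-O9 forms. C10-C5 drops to a single bond, C3-O9 drops to a single bond, and O6-C3 rises to a double bond.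

The forecaster argued that C10 and C5 were equivalent by symmetry. It concluded that C10-O7 and C5-O7 would change together. The forecaster reasoned that an electron-poor aryl peracid should react readily with a dialkyl alkene. The forecaster expected a central transition state, with the carbon-oxygen bonds partly formed and O7-O6 stretched. It reasoned that H7 would stay on O7 at the saddle point and that it would hop to O9 only once O7-O6 had broken. The forecaster concluded that the path would pass one transition state and run in two stages.

We fix our terms at this point: energies are given in electronic energy at B3LYP-D3(BJ)/def2-SVP in the gas phase and a barrier is counted from the complex of the two partners, unless something else is named. Charges are IAO charges and bond orders are Wiberg bond orders in the IAO basis.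

Now we put a finger on O7 and look at its links to C10, C5, O6 and H7. Once 26% of the stretch of the path in which the bonds change lies behind, the electronic energy at B3LYP-D3(BJ)/def2-SVP in the gas phase has come to 14.3 kcal/mol above the complex of the two partners; C10-O7 measures 2.22 Å (bond order 0.20), C5-O7 measures 2.19 Å (0.20), H7-O9 measures 1.68 Å (0.12), O7-H7 measures 1.00 Å (0.74), O7-O6 measures 1.73 Å (0.64).

Where is the saddle point? The transition state lies at 34% of the stretch of the path in which the bonds change. And how far have the bond changes come there? The blind forecast that the transition state would be central does not hold: judged by how far the bond changes have come at the transition state, 24% on average (under 40% early, over 60% late), the transition state is early; the per cent of the stretch says where it lies on the way, which is another measure.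

How high does the saddle point stand? The calculation gives a barrier of 23.0 kcal/mol in electronic energy above the complex of the two partners at ωB97M-V/def2-TZVP//B3LYP-D3(BJ)/def2-SVP in the gas phase. The path's own energies give a barrier of 14.7 kcal/mol in electronic energy above the complex of the two partners at B3LYP-D3(BJ)/def2-SVP in the gas phase. The blind forecast of 15.0 kcal/mol for the barrier in electronic energy above the complex of the two partners at B3LYP-D3(BJ)/def2-SVP in the gas phase came out 0.3 kcal/mol too high, which counts as a hit.

Do C10-O7 and C5-O7 move as a pair? The blind forecast that the two bonds would change together along the path holds: along the path C5-O7 and C10-O7 change together.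

What do the two bonds to H7 do? Along the path H7-O9 and O7-H7 change together. And how does H7-O9 stand against O7-O6? Along the path H7-O9 lags behind O7-O6. At what point of the stretch does each of these two get to the middle of its change? O7-O6 reaches half of its change at 38% of the stretch of the path in which the bonds change, and H7-O9 reaches half of its change at 86% of that stretch.

That brings us to the shape of the whole path. The blind forecast that the path would run in two stages does not hold: the path has a single stage.

We go back to H7, now between O7 and O9, and to the ring atoms C10 and C5. Once 99% of the stretch of the path in which the bonds change lies behind, the electronic energy at B3LYP-D3(BJ)/def2-SVP in the gas phase has come to 36.5 kcal/mol below the complex of the two partners; C10-O7 measures 1.57 Å (bond order 0.85), C5-O7 measures 1.54 Å (0.86), H7-O9 measures 1.05 Å (0.66), O7-H7 measures 1.56 Å (0.19), O7-O6 measures 2.34 Å (0.02).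

At 99% of that stretch the path is not yet at its end: the energy there lies 22.9 kcal/mol above the minimum at the product end of the path. For the whole step we have a reaction energy of -59.4 kcal/mol in electronic energy between the minima at the two ends of the path at B3LYP-D3(BJ)/def2-SVP in the gas phase.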